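Question: for the fragmentation `C[CH2:2][C:7](=[O:4])[NH:5][OH:6]>>C[CH3:2].[O+:4]#[C:7][NH:5][O-:6]`, how high is the barrier, how long are the changing bonds at the saddle point, and where on the path does the saddle point lie?

The forecaster could see the drawn structures, the list of bonds that change, the level of theory and the medium; no energy, no length and no bond order was available to it. The structures say this. The reactant `C[CH2:2][C:7](=[O:4])[NH:5][OH:6]` carries an ethyl group on the carbonyl carbon C7, and C7 is also joined to O4 and to N5, which bears the hydroxyl oxygen O6 with its hydrogen H6. On the product side there are two fragments, `C[CH3:2]` and `[O+:4]#[C:7][NH:5][O-:6]`. The bond O6-H6 breaks, the bond C2-C7 breaks, and the bond C2-H6 forms. The second fragment is drawn with a positive formal charge on O4 and a negative formal charge on O6.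

From this the forecaster reasoned that the hydrogen would have to travel within a small and cramped cyclic arrangement of H6, O6, N5, C7 and C2. It reasoned that a carbon such as C2 should be a poor acceptor for a hydrogen handed over by an oxygen. The forecaster judged that the charge-separated fragment left behind would be a very high-energy species with few means of stabilisation. It thought that the methyl group on C2 could give only weak help to the departing carbon, and that the lone pair on N5 could not relieve the positive charge on O4 enough to reduce the cost. A barrier well beyond ordinary pericyclic values was therefore expected. The forecaster argued that so costly a step should have a transition state resembling the products. The bond from C2 to C7 was expected to be largely severed there, and the bond from C2 to H6 was expected to be substantially formed, with the hydrogen closer to carbon than to oxygen.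

Now the calculation, beginning with geometry. The carbon-carbon bond starts from a C2-C7 distance of 1.52 Å at the reactant end of the path. The optimised saddle point has a C2-C7 distance of 2.21 Å at the transition state. On this length, the forecast of 2.15 Å for C2-C7 was 0.06 Å too short, which counts as a hit.

The next bond to ask about is the one that ends in ethane, where it reaches a C2-H6 distance of 1.10 Å at the product end of the path. At the saddle point the structure shows a C2-H6 distance of 1.22 Å at the transition state. The forecast of 1.40 Å for C2-H6 was 0.18 Å too long. The hydrogen comes from an O6-H6 distance of 0.97 Å at the reactant end of the path, and the computed structure places it at an O6-H6 distance of 1.49 Å at the transition state. The stationary point carries a single imaginary frequency of 650i cm-1, and of the stretching of the three forming and breaking bonds in the imaginary mode, O6-H6 makes up 58%.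

How far have the bonds come? A convention is needed here: bond orders are Wiberg bond orders in the IAO basis and charges are IAO charges, at B3LYP-D3(BJ)/def2-SVP. In these terms, C2-C7 has covered 73% of the way to its product bond order at the transition state, and O6-H6 has covered 75% of the way to its product bond order. For the new bond, C2-H6 has covered 67% of the way to its product bond order. Over all of them, the three forming and breaking bonds have made 72% of their change in bond order on average. As to the course of the hydrogen transfer, along the path O6-H6 and C2-H6 change together, and the path runs in one stage. Regarding the position of the saddle point on the path, the blind forecast that the transition state would be late holds: the saddle point is late.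

The charges on the two atoms between which the hydrogen passes can be followed as well. The calculation finds C2 with a charge of -0.29 e at the reactant end of the path and C2 with a charge of -0.41 e at the transition state. The oxygen appears as O6 with a charge of -0.43 e at the reactant end of the path and O6 with a charge of -0.52 e at the transition state.

What remains is the energy, and its convention comes once: unless something else is named, an energy here is an electronic energy at M06-2X/def2-TZVP on geometries from B3LYP-D3(BJ)/def2-SVP in the gas phase, and a barrier is counted from the minimum at the reactant end of the path. The two ends of the path are separated by a reaction energy of 63.6 kcal/mol in electronic energy between the minima at the two ends of the path at M06-2X/def2-TZVP//B3LYP-D3(BJ)/def2-SVP in the gas phase. The climb to the saddle point comes out as a barrier of 78.2 kcal/mol in electronic energy above the minimum at the reactant end of the path at M06-2X/def2-TZVP//B3LYP-D3(BJ)/def2-SVP in the gas phase. For this height, the blind forecast of 68.0 kcal/mol for the barrier in electronic energy above the minimum at the reactant end of the path at M06-2X/def2-TZVP//B3LYP-D3(BJ)/def2-SVP in the gas phase was 10.2 kcal/mol too low.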